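`C/[N:3]=[N+:4](\C)[N-:2]C(=O)C(F)(F)F.COC(=O)O[CH:7]=[CH2:6]`

A methyl group sits on N3, a second methyl group on N4 and a trifluoroacetyl group on N2, while a methoxycarbonyloxy group sits on C7 and C6 is a methylene end, in the reaction `C/[N:3]=[N+:4](\C)[N-:2]C(=O)C(F)(F)F.COC(=O)O[CH:7]=[CH2:6]>>COC(=O)O[C@@H:7]1[N:3](C)[N:4](C)[N:2](C(=O)C(F)(F)F)[CH2:6]1`. As drawn, from left to right, this step is a 1,3-dipolar cycloaddition of an azimine to an alkene. The azimine is an open chain of three nitrogens, N3, N4 and N2. N3 is joined to N4 by a double bond, N4 bears the formal positive charge, and N2 bears the formal negative charge and is bonded to the carbonyl carbon of the trifluoroacetyl group. The alkene is methyl vinyl carbonate: C7 carries one hydrogen and an oxygen that links it to the carbonyl carbon of the carbonate, and that carbonyl carbon also carries a methoxy group. The product contains a ring of five atoms, three nitrogens in a row and two carbons, and carries no formal charges. On the product side, N3-C7 forms and N2-C6 forms. N3-N4 drops to a single bond, and C7-C6 drops to a single bond. In the product, C7 has four different neighbours, namely hydrogen, oxygen, N3 and C6, and it is drawn as a stereocentre with one defined configuration. C6 carries two hydrogens and is bonded to N2 and C7. One set of geometries, optimised at B3LYP-D3(BJ)/def2-SVP, serves both levels; all energies are electronic energies in the gas phase; each reaction energy is taken between the separate, relaxed molecules of the two sides. For this step the calculation gives a reaction energy of -52.9 kcal/mol at B3LYP-D3(BJ)/def2-SVP and of -41.4 kcal/mol at B3LYP-D3(BJ)/def2-TZVP: the reaction energy shifts by +11.5 kcal/mol. Over 232 counted steps of this class, the median shift is +10.0 kcal/mol, with eight of ten between +8.5 kcal/mol and +11.5 kcal/mol; this step, one of those counted, lies at the upper end of that span. On a further step of the class, the estimate of the reaction energy at B3LYP-D3(BJ)/def2-TZVP is the value at B3LYP-D3(BJ)/def2-SVP plus 10.0 kcal/mol, allowing 1.5 kcal/mol (how far that span reaches from its median); it is the shift's spread that the margin measures: how near either level comes to the true value is another matter. Applied to this step, the rule turns -52.9 kcal/mol into -42.9 kcal/mol (plus 10.0 kcal/mol); the value computed at B3LYP-D3(BJ)/def2-TZVP is -41.4 kcal/mol, 1.5 kcal/mol away, inside the margin. With the geometries unchanged, a better level, ωB97M-V/def2-TZVP, gives this step a reaction energy of -53.5 kcal/mol.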